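`O=[N+]([O-])c1ccc(-c2cc[c:6](-[c:1]3[n:4][o:3][c:9](=O)[o:5]3)cc2)cc1>>O=[C:9]=[O:3].O=[N+]([O-])c1ccc(-c2cc[c:6]([N:4]=[C:1]=[O:5])cc2)cc1`

`O=[c:9]1[o:3][n:4][c:1](-[c:6]2ccc(Oc3ccccc3)cc2)[o:5]1>>O=[C:9]=[O:3].c1ccc(Oc2cc[c:6]([N:4]=[C:1]=[O:5])cc2)cc1`

The pair shown is made of two reactions of a single class: each time, from left to right as drawn, a loss of carbon dioxide from a dioxazolone to an isocyanate (the Lossen type).

One group separates the two drawings. On the benzene ring that holds C6, the 4-nitrophenyl member has a 4-nitrophenyl ring joined directly by a carbon-carbon bond, and the phenoxy member has a phenoxy group, an oxygen linking that ring to an unsubstituted phenyl ring. On the left-hand side of each reaction stands one molecule: a five-membered ring of C1, N4, O3, C9 and O5, with an exocyclic carbonyl oxygen on C9 and with C1 bonded to the aryl carbon C6. On the right-hand side stand two molecules: carbon dioxide, made up of C9, O3 and the carbonyl oxygen, and the aryl isocyanate, in which C6 bears the chain N4, C1, O5. The same bonds change in both reactions. The C6-N4 bond is new. C6-C1, N4-O3 and C9-O5 are gone, and with them the five-membered ring. C1-O5 rises to a double bond, and O3-C9 rises to a double bond. The changed group stands on the ring carbon para to C6, with two ring atoms between that carbon and C6 on either path round the ring. This is its place on both sides of each reaction: para to the dioxazolone ring on the left-hand side, para to N4 on the right-hand side.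

Both reaction energies are defined alike: the difference between the separate, relaxed molecules of the two sides, with the left-hand side subtracted; only the medium changes; the reaction energies stay electronic and at B3LYP-D3(BJ)/def2-SVP; structures are not part of the comparison: reactants and products are the gas-phase ones in both media; lower means more negative or less positive, and a lower member is named only where the two differ by more than 1.0 kcal/mol.

For the reaction energy in the gas phase the calculation returns -41.6 kcal/mol for the 4-nitrophenyl member and -39.4 kcal/mol for the phenoxy member: the 4-nitrophenyl member is lower in reaction energy by 2.2 kcal/mol.

In a conductor-like polarizable continuum model of toluene the 4-nitrophenyl member shows a reaction energy of -41.0 kcal/mol, the phenoxy member one of -38.9 kcal/mol: the 4-nitrophenyl member is lower in reaction energy by 2.1 kcal/mol.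

The phenoxy member's reaction energy less the 4-nitrophenyl member's equals the energy of an exchange on paper, in which the phenoxy member's reaction runs forwards and the 4-nitrophenyl member's backwards.

On going from the gas phase to the conductor-like model of toluene the reaction energy of the 4-nitrophenyl member shifts by +0.6 kcal/mol, the one of the phenoxy member by +0.5 kcal/mol; that takes the difference from +2.2 kcal/mol to +2.1 kcal/mol: a change of 0.1 kcal/mol.

For 269 counted pairs from 190 reactions of the class, signs aside, the median is 0.6 kcal/mol for a reaction energy's shift and 0.1 kcal/mol for a difference's change, and 0.3 kcal/mol bounds the change in eight pairs out of ten; ranking is possible in the gas phase for 104 pairs: in the conductor-like model of toluene the ranking comes out the same in 100, opposite in none, too close to call in 4; this pair was itself counted for the class.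

For a pair of the class that was not counted, take the difference in the conductor-like model of toluene to be its value in the gas phase: within 0.3 kcal/mol of that value eight times out of ten; the ranking is kept in 100 of 104 ranked pairs; single reaction energies are shifted at least twice as much, 0.6 kcal/mol against 0.1 kcal/mol in the median; the counts compare one setting with the other and give no verdict on the continuum model.

This pair: a change of 0.1 kcal/mol in the difference, within the 0.3 kcal/mol that covers eight pairs in ten; the ranking is the same both times: the 4-nitrophenyl member lies lower in the gas phase and in the conductor-like model of toluene.

How often such an estimate holds was counted on some computed cases of the class; for further cases it may hold less often.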